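A look at the structures goes straight to the four-membered ring on the left of `CC(=O)O[C@H:8]1[C:9](=O)[C:5](C)=[C:7]1C>>CC(=O)O/[CH:8]=[C:7](/C)[C:5](C)=[C:9]=O`. As drawn, from left to right, this step is an electrocyclic ring opening of a cyclobutenone to a vinylketene. The ring of the reactant has four carbon atoms. C9 bears the carbonyl oxygen, C8 bears the acetoxy group and a hydrogen, and C5 and C7 each bear a methyl group and share the ring double bond. Reading across the arrow, the C9-C8 bond breaks. C7-C8 rises to a double bond and C5-C7 drops to a single bond. C9-C5 rises to a double bond, so C9 stands between C5 and its oxygen in the ketene unit.

The forecaster reasoned that the acetoxy group on C8 would act as a lone-pair donor sitting on the breaking bond. It reasoned that electrons of that bond should flow toward the carbonyl oxygen and leave partial positive character at C8. The donor should stabilise that character and lower the barrier below that of an unsubstituted cyclobutenone. The two methyl groups were thought to be mildly donating and to favour the opening slightly. The forecaster argued that the product would gain no strong stabilisation, and that opening a four-membered ring would release only a moderate amount of energy. The forecaster concluded that these two points would keep the barrier from collapsing. The forecaster expected the breaking bond at the transition state to be stretched beyond a single bond yet short of separation. It expected the alternation of bond lengths in the ring to lie midway between reactant and product. On that reckoning the transition state should be central.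

The energies of the step come next. Unless something else is named, an energy here is an electronic energy with zero-point energy at ωB97M-V/def2-TZVP on geometries from B3LYP-D3(BJ)/def2-SVP in the gas phase, and a barrier is counted from the reactant at its lowest located minimum. Between the two sides of the step the calculation places a reaction energy of 5.2 kcal/mol in electronic energy with zero-point energy between the separate, relaxed molecules of the two sides at ωB97M-V/def2-TZVP//B3LYP-D3(BJ)/def2-SVP in the gas phase. At this level the step is uphill, so the forecaster's guess that the opening would release energy does not hold. The path runs in one stage. The climb to the transition state comes out as a barrier of 38.1 kcal/mol in electronic energy with zero-point energy above the reactant at its lowest located minimum at ωB97M-V/def2-TZVP//B3LYP-D3(BJ)/def2-SVP in the gas phase. The blind forecast of 27.0 kcal/mol for the barrier in electronic energy with zero-point energy above the reactant at its lowest located minimum at ωB97M-V/def2-TZVP//B3LYP-D3(BJ)/def2-SVP in the gas phase lies 11.1 kcal/mol under the calculated value.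

The geometry is the next question. For the breaking bond the optimised structures show a C9-C8 distance of 1.57 Å at the reactant end of the path and then a C9-C8 distance of 2.14 Å at the transition state. The forecast of 2.10 Å for C9-C8 is 0.04 Å shorter than the calculated value and counts as a hit.

The bond orders are of Wiberg's kind, in the IAO basis and the charges are IAO charges, at B3LYP-D3(BJ)/def2-SVP. The saddle point of the opening has C9-C8 with a bond order of 0.39 at the transition state. The three remaining ring bonds appear as C9-C5 with a bond order of 1.33, C7-C8 with a bond order of 1.31 and C5-C7 with a bond order of 1.34. C9-C8 has made 60% of its change in bond order. On the position of the saddle point along the path: the blind forecast that the transition state would be central does not hold: the transition state is late.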